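In the reactant `Clc1ccc(-c2ccc[c:7]([N:1]=[N+:6]=[N-:9])[n:8]2)cc1` the azide chain N1, N6, N9 is attached through N1 to C7 of a pyridine ring. The direct neighbour of C7 in that ring is the ring nitrogen N8, and the carbon on the other side of N8 carries the chlorophenyl group, with the chlorine para to the bond between the two rings. As drawn, N6 bears the formal positive charge and the chain end N9 the formal negative charge. The step as drawn is `Clc1ccc(-c2ccc[c:7]([N:1]=[N+:6]=[N-:9])[n:8]2)cc1>>Clc1ccc(-c2ccc[c:7]3[n:1][n:6][n:9][n:8]23)cc1`. As drawn, from left to right, this step is an azide-tetrazole ring closure. The product has a five-membered ring of four nitrogens and one carbon, fused to the six-membered ring. N8-N9 forms and is the one new bond, and no bond breaks. C7-N1 and N6-N9 remain as links of the new ring. The drawing settles which atoms join and which ring arises. It leaves open the shape of the path, the place of the transition state along it and the height of the barrier.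

These open matters call for numbers, and the numbers need a convention. Barriers are counted from the minimum at the reactant end of the path; unless something else is named they are given in electronic energy, in the gas phase, at B3LYP-D3(BJ)/def2-SVP. The bond orders are of Wiberg's kind, in the IAO basis.

How many stages does the path have? The path has a single stage. Where does the transition state lie? The transition state comes at 50% of the stretch of the path in which the bonds change, and judged by how far the bond changes have come, the transition state is early. The atoms to follow at that point are N8 and N9, the pair that the drawing joins. 50% into the stretch of the path in which the bonds change, the electronic energy at B3LYP-D3(BJ)/def2-SVP in the gas phase stands at 20.8 kcal/mol above the minimum at the reactant end of the path; N8-N9 is 1.97 Å long (bond order 0.47). How high is the pass over which N9 reaches N8? The calculation gives a 20.8 kcal/mol barrier in electronic energy above the minimum at the reactant end of the path at B3LYP-D3(BJ)/def2-SVP in the gas phase, beside a 19.9 kcal/mol barrier in electronic energy above the minimum at the reactant end of the path at ωB97M-V/def2-TZVP//B3LYP-D3(BJ)/def2-SVP in the gas phase. At what point of the stretch does N8-N9 go through the middle of its change? N8-N9 is half changed at 60% of the stretch of the path in which the bonds change. The same pair, N8 and N9, is the one to look at once more. 97% into the stretch of the path in which the bonds change, the electronic energy at B3LYP-D3(BJ)/def2-SVP in the gas phase stands at 7.8 kcal/mol above the minimum at the reactant end of the path; N8-N9 is 1.45 Å long (bond order 1.08). At 97% of that stretch the path is not yet at its end: the energy there lies 4.5 kcal/mol above the minimum at the product end of the path. The calculation arrives at a reaction energy in electronic energy between the minima at the two ends of the path at B3LYP-D3(BJ)/def2-SVP in the gas phase that comes to 3.3 kcal/mol. B3LYP-D3(BJ)/def2-SVP puts this step's reaction energy too high: on the same geometries ωB97M-V/def2-TZVP gives -2.6 kcal/mol. In electronic energy the step is therefore downhill, not uphill.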